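The ring in which the bonds change at the saddle point of `CCC/[C:8](C)=[S+:5]/[O-:7].FC[C:2]#[CH:9]>>CCC[C@@:8]1(C)[S:5][O:7][C:2](CF)=[CH:9]1` has five atoms: C8, S5 and O7 of the sulfine, with C2 and C9 of the alkyne. The step drawn here, read from left to right, is a 1,3-dipolar cycloaddition of a sulfine (a thiocarbonyl oxide) to an alkyne. This sulfine has two forms, and this step starts from the one with the larger group on carbon across from the oxygen; its barrier and reaction energy count from that form alone.

Which bonds must change? As drawn, C8 takes up C9 and O7 takes up C2, so two bonds form, C8-C9 and O7-C2. C8-S5 drops to a single bond, and C9-C2, drawn triple on the left, is drawn double on the right. The product is a five-membered ring in which C8 carries the propyl and methyl groups and C2 carries the fluoromethyl group.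

Where were the structures found? The saddle point and the minima on both sides were optimised at B3LYP-D3(BJ)/def2-SVP in gas phase, and each further level here is a single point on those structures. Two questions remain open: how high is the barrier, and how far does its number differ from level to level?

How high is it at the level of the geometry? Energies are given in electronic energy at B3LYP-D3(BJ)/def2-SVP in the gas phase and a barrier is counted from the separated molecules, unless something else is named. The calculation finds a barrier of 11.4 kcal/mol in electronic energy above the separated molecules at B3LYP-D3(BJ)/def2-SVP in the gas phase. The step comes with a -62.2 kcal/mol reaction energy in electronic energy between the separate, relaxed molecules of the two sides at B3LYP-D3(BJ)/def2-SVP in the gas phase.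

What does B3LYP/def2-SVP give, the level that lacks the dispersion term? Its single points yield a barrier of 18.7 kcal/mol in electronic energy above the separated molecules at B3LYP/def2-SVP//B3LYP-D3(BJ)/def2-SVP in the gas phase. Between the two sides stands a -55.8 kcal/mol reaction energy in electronic energy between the separate, relaxed molecules of the two sides at B3LYP/def2-SVP//B3LYP-D3(BJ)/def2-SVP in the gas phase. At B3LYP-D3(BJ)/def2-SVP, in electronic energy, the D3(BJ) dispersion term lowers the barrier, counted from the separated molecules, by 7.3 kcal/mol.

What comes of a change of basis set, at B3LYP-D3(BJ)/6-31G(d)? Here the barrier is a barrier of 10.6 kcal/mol in electronic energy above the separated molecules at B3LYP-D3(BJ)/6-31G(d)//B3LYP-D3(BJ)/def2-SVP in the gas phase. For the two sides the calculation has a -61.0 kcal/mol reaction energy in electronic energy between the separate, relaxed molecules of the two sides at B3LYP-D3(BJ)/6-31G(d)//B3LYP-D3(BJ)/def2-SVP in the gas phase. Set against B3LYP-D3(BJ)/def2-SVP, B3LYP-D3(BJ)/6-31G(d)//B3LYP-D3(BJ)/def2-SVP moves the barrier, counted from the separated molecules, by 0.8 kcal/mol: the two values count as about the same; both barriers are in electronic energy in the gas phase.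

Now another functional on the original basis set: what does PBE0-D3(BJ)/def2-SVP give? The single points come to a barrier of 10.8 kcal/mol in electronic energy above the separated molecules at PBE0-D3(BJ)/def2-SVP//B3LYP-D3(BJ)/def2-SVP in the gas phase. The step then carries a -69.4 kcal/mol reaction energy in electronic energy between the separate, relaxed molecules of the two sides at PBE0-D3(BJ)/def2-SVP//B3LYP-D3(BJ)/def2-SVP in the gas phase. Set against B3LYP-D3(BJ)/def2-SVP, PBE0-D3(BJ)/def2-SVP//B3LYP-D3(BJ)/def2-SVP moves the barrier, counted from the separated molecules, by 0.6 kcal/mol: the two values count as about the same; both barriers are in electronic energy in the gas phase.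

And M06-2X/6-31G(d), which differs from the level of the geometry in both functional and basis set? This single point gives a barrier of 13.6 kcal/mol in electronic energy above the separated molecules at M06-2X/6-31G(d)//B3LYP-D3(BJ)/def2-SVP in the gas phase. The step comes out with a -66.7 kcal/mol reaction energy in electronic energy between the separate, relaxed molecules of the two sides at M06-2X/6-31G(d)//B3LYP-D3(BJ)/def2-SVP in the gas phase. Set against B3LYP-D3(BJ)/def2-SVP, M06-2X/6-31G(d)//B3LYP-D3(BJ)/def2-SVP raises the barrier, counted from the separated molecules, by 2.2 kcal/mol; both barriers are in electronic energy in the gas phase. Outside that comparison, ωB97M-V/def2-TZVP, which benchmarks usually find more accurate, gives this step a barrier of 21.1 kcal/mol and a reaction energy of -50.7 kcal/mol on the same geometries.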